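Faced with `c1c(ccc(n1)N1CCCCCC1)-c1ncccc1/[NH+:1]=[C:5](/c1ccc(F)cc1)C.[cH:3]1cc[nH:2][c:9]1C.c1cccc(OP([O-])(=O)Oc2ccccc2)c1>>c1cc(ccc1F)[C@:5]([C@@H:3]1[C:9](=[NH+:2]C=C1)C)([NH:1]c1c(-c2cnc(cc2)N2CCCCCC2)nccc1)C.O=P([O-])(Oc1ccccc1)Oc1ccccc1`, the forecaster thought of a protonated ketimine paired with the diphenyl phosphate anion and attacked by C3 of the pyrrole.

In kind, the step is an addition of an indole or pyrrole to an iminium ion, with a phosphate beside both.

In the substrate, C5 is double-bonded to the positively charged N1 and carries a methyl group and a fluorophenyl ring. In the pyrrole, the methyl group stands on C9, C3 is the ring carbon beside it, and N2 bears a hydrogen. Between the two sides, C5-C3 forms. C5-N1 drops to a single bond, C3-C9 becomes single, and C9-N2 gains double-bond character. In the product, the formal positive charge stands on N2, and C3 carries a hydrogen. The diphenyl phosphate is drawn the same on both sides.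

The forecaster reasoned that a ketimine carbon bearing a methyl and an aryl group should resist attack. It reasoned that the phosphate should strongly temper the electrophilicity of the iminium unit. Disruption of the pyrrole ring should add to the cost, and attack at C3 should be less favoured than attack beside nitrogen. The methyl group on C9 should help by easing the charge there. Against these, a cation meeting a very electron-rich arene should react readily. The forecaster thought that the phosphate could bridge both nitrogen hydrogens, and that it could ease the charge developing on N2. The forecaster judged that these features pull against each other, and it arrived at one figure for the barrier. The forecaster expected the addition to be roughly thermoneutral or somewhat uphill, and it concluded that C5-C3 should be typical of cationic carbon-carbon couplings at the transition state.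

The structures and energies were taken from OrbMol v2 (a neural network potential). Throughout, counting starts at the minimum at the start of the path, with gas-phase electronic energy, save where noted; in that minimum the molecules form a single complex.

The computation yields a 21.8 kcal/mol barrier, and the blind forecast of 14.0 kcal/mol for the barrier proved 7.8 kcal/mol too low. Next comes a 19.7 kcal/mol reaction energy from the first minimum to the last, the products lying together as an ion pair. At this level and from this starting minimum, the addition is further uphill than the forecaster expected. The path was followed from one initial conformer.

Turning to the bonds, the Wiberg bond orders come from GFN2-xTB. The saddle point shows C5-C3 with a bond order of 0.57 in the transition structure and C5-N1 with a bond order of 1.20. Beside them stand C3-C9 with a bond order of 1.16 and C9-N2 with a bond order of 1.47.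

For the geometry of the new bond, the optimised product structure has C5-C3 at 1.61 Å at the product end. The saddle point has C5-C3 measuring 1.84 Å at the transition state, and the guess of 2.10 Å for C5-C3 ended up 0.26 Å too long. The potential approximates ωB97M-V in def2-TZVPD. To match DFT on steps of this kind, the energy of the saddle point was raised by four tenths of a kcal/mol.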